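The bonds to make and break, named by their atom labels, come straight off this drawing: `C1CC1[N+:7](=[CH2:8])[O-:4].C/[CH:6]=[CH:2]/C=O>>C[C@H:6]1[CH2:8][N:7](C2CC2)[O:4][C@@H:2]1C=O`. As drawn, from left to right, this step is a 1,3-dipolar cycloaddition of a nitrone to an alkene. Two bonds form, C8-C6 and O4-C2. No drawn bond breaks outright: C8-N7 drops to a single bond, and C6-C2 drops to a single bond. In the nitrone `[CH2:8]=[N+:7]([O-:4])C1CC1`, N7 carries a formal plus charge and a cyclopropyl group, and it is double-bonded to C8, a methylene end. O4 sits on N7 with a formal minus charge. In the alkene `C/[CH:6]=[CH:2]/C=O`, the double bond joins C6, which bears a methyl group, to C2, which bears a formyl group, and these two groups stand trans across it. The product `C[C@H:6]1[CH2:8][N:7](C2CC2)[O:4][C@@H:2]1C=O` carries no formal charge on N7 or O4. Its ring runs from N7 to O4, on to C2 and C6, then through C8 back to N7. Both C6 and C2 are stereocentres in the product, each with one hydrogen. The transition state is exo, with formyl as the reference group, and s-cis at the carbonyl group on C2. Its reacting atoms form a ring of five atoms. The level is B3LYP-D3(BJ)/def2-SVP throughout, and the kind of energy is electronic; a solvent model enters by single points alone, on the geometries optimised in the gas phase; as its zero a barrier has the separated molecules. This step's barrier stands at 4.0 kcal/mol in the gas phase and at 5.1 kcal/mol in a conductor-like polarizable continuum model of toluene; the shift with the change of medium is +1.1 kcal/mol. In the class as counted, 489 steps, the shifts centre on a median of +1.6 kcal/mol, with eight of ten inside +0.9 kcal/mol to +2.4 kcal/mol; this step, itself counted, lies within that span. Where a further step of this class comes in, the estimate of the barrier in the conductor-like model of toluene is the value in the gas phase plus 1.6 kcal/mol, plus or minus 0.8 kcal/mol, the span's greatest distance from the median; such a margin leaves the continuum model's own error aside. Worked through for this step, 4.0 kcal/mol plus 1.6 kcal/mol equals 5.6 kcal/mol; computed in the conductor-like model of toluene, the barrier is 5.1 kcal/mol; the gap, 0.5 kcal/mol, lies inside the margin; the barrier in the gas phase, left as it is, lies 1.1 kcal/mol from the value computed in the conductor-like model of toluene. With the geometries unchanged, a better level, ωB97M-V/def2-TZVP, gives this step a gas-phase barrier of 11.0 kcal/mol.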